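How does the ring of this compound come open, and how high is the climb on the way?

Good question, and we can take it from the drawing. Let us begin at the reactant end of the path, with the reaction as drawn: `C[C:4]1(C)[C:2](=O)[CH:6]=[C:1]1C1OCCO1>>C[C:4](C)=[C:1](C1OCCO1)[CH:6]=[C:2]=O`. The left-hand structure holds a four-membered ring. Its atoms are C1, C2, C4 and C6. C2 carries the carbonyl oxygen, C4 carries two methyl groups, C6 carries one hydrogen, and C1 carries a second ring, a five-membered one with two oxygen atoms, which stands unchanged on the right-hand side. Between C1 and C6 a double bond is drawn; the other three ring bonds are drawn single.

Now read the right-hand side atom by atom. The four-membered ring is gone. C4, with its two methyl groups, is doubly bonded to C1; C1 is singly bonded to C6; C6 is doubly bonded to C2; and C2 still holds its oxygen. Set the two sides next to each other and you can say the changes aloud. C2-C4 breaks. C2-C6 rises to a double bond. C1-C4 rises to a double bond. C6-C1 drops to a single bond.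

As drawn, from left to right, this step is an electrocyclic ring opening of a cyclobutenone to a vinylketene.

The drawing stops there, and it leaves questions open. How high is the top of the climb? Where along the path does the top lie? In how many stages do the bonds change?

We need two conventions for the answers. Barriers are counted from the minimum at the reactant end of the path; unless something else is named they are given in electronic energy, in the gas phase, at B3LYP-D3(BJ)/def2-SVP. By bond order is meant the Wiberg bond order in the IAO basis, by charge the IAO charge.

The pair of atoms to look at is C2 and C4, whose bond is the one that breaks. Take that pair near the start of the stretch in which the bonds change. At 5% of the stretch of the path in which the bonds change the electronic energy at B3LYP-D3(BJ)/def2-SVP in the gas phase is 14.1 kcal/mol above the minimum at the reactant end of the path, with C2-C4 at 1.67 Å (bond order 0.83).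

Where along the stretch does that bond reach the midpoint of its change? C2-C4 is half changed at 45% of the stretch of the path in which the bonds change.

Now the top of the climb. Where does it stand? The transition state lies at 50% of that stretch. And how does that place read against the bond changes? Judged by how far the bond changes have come, the transition state is central.

What do C2 and C4 look like at the saddle point? At 50% of the stretch of the path in which the bonds change the electronic energy at B3LYP-D3(BJ)/def2-SVP in the gas phase is 27.8 kcal/mol above the minimum at the reactant end of the path, with C2-C4 at 2.10 Å (bond order 0.41).

Now the barrier of the step as a whole. The step has a barrier in electronic energy above the minimum at the reactant end of the path at B3LYP-D3(BJ)/def2-SVP in the gas phase that comes to 27.8 kcal/mol. Beside it stands a barrier in electronic energy above the minimum at the reactant end of the path at ωB97M-V/def2-TZVP//B3LYP-D3(BJ)/def2-SVP in the gas phase that comes to 31.8 kcal/mol.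

And the stages, how many are there? Along the path the bonds change in one stage.

To finish the walk, go on to the far side of the saddle point and look once more at C2 and C4. At 96% of the stretch of the path in which the bonds change the electronic energy at B3LYP-D3(BJ)/def2-SVP in the gas phase is 17.0 kcal/mol above the minimum at the reactant end of the path, with C2-C4 at 2.54 Å (bond order 0.10).

The point at 96% of that stretch is not the path's end: its energy stands 19.1 kcal/mol above the minimum at the product end of the path. The step as a whole has a -2.1 kcal/mol reaction energy in electronic energy between the minima at the two ends of the path at B3LYP-D3(BJ)/def2-SVP in the gas phase.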